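What actually comes apart in this bridged ring compound, and what ends up on each side?

Start with the groups in the drawing, `N#C[C:1]1=[C:4](C2CC2)[C@H:7]2O[C@@H:6]1[CH:5]=[CH:9]2>>N#C[c:1]1[c:4](C2CC2)[cH:7]o[cH:6]1.[CH:9]#[CH:5]`: C6 and C7 each carry one hydrogen and are linked through the ring oxygen, C6 stands next to C1 with its cyano group, and C7 stands next to C4 with its cyclopropyl group.

The step drawn here, read from left to right, is a retro-Diels-Alder loss of an alkyne from a 7-oxanorbornadiene to a furan.

The left side is a single bicyclic molecule, a six-membered carbon ring spanned by an oxygen bridge. Between C6 and C7 run two carbon bridges. One is C1 and C4, joined by a double bond and carrying the two substituents. The other is C5 and C9, also joined by a double bond, with one hydrogen on each atom. The right side holds two molecules, a disubstituted furan and ethyne. The furan ring consists of the oxygen, C6, C1, C4 and C7, and the ethyne consists of C5 and C9 with their hydrogens. Two bonds break, C7-C9 and C6-C5. No new bond joins atoms that were apart on the left. Written with alternating bonds, the furan has C7-C4 and C1-C6 as double bonds, while C4-C1 drops to a single bond. C5-C9 is a triple bond in the ethyne.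

A reaction energy is the difference between the separate, relaxed molecules of the two sides; the comparison is of electronic energies in the gas phase; only the level of the energy changes: the geometries are those of B3LYP-D3(BJ)/def2-SVP.

For this step the calculation gives a reaction energy of 12.6 kcal/mol at B3LYP/def2-SVP and of 18.1 kcal/mol at B3LYP-D3(BJ)/def2-SVP, a shift of +5.5 kcal/mol.

For this class (242 counted steps), the shift has a median of +7.0 kcal/mol, eight of ten from +5.5 kcal/mol to +10.2 kcal/mol; among those counted, this step lies at the lower end of that span.

With a further step of this class in hand, the class's rule gives its reaction energy at B3LYP-D3(BJ)/def2-SVP as the one at B3LYP/def2-SVP plus 7.0 kcal/mol; the margin is 3.2 kcal/mol (how far the span above reaches from its median); it is the shift's spread that the margin measures: how near either level comes to the true value is another matter.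

This step by the rule: 12.6 kcal/mol plus 7.0 kcal/mol comes to 19.6 kcal/mol, against 18.1 kcal/mol at B3LYP-D3(BJ)/def2-SVP, a gap of 1.5 kcal/mol, inside the margin.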